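You asked me: for `[CH2:8]=[O+:2][O-:7].c1ccc(C[CH:1]=[CH2:3])cc1>>c1ccc(C[C@H:1]2[CH2:8][O:2][O:7][CH2:3]2)cc1`, how high is the barrier, and what does the transition state look like?

The forecaster pictured a three-atom dipole meeting a simple alkene the moment it saw these structures. The step drawn here, read from left to right, is a 1,3-dipolar cycloaddition of a carbonyl oxide to an alkene. Partner A is `[CH2:8]=[O+:2][O-:7]`, which bears O2, O7 and C8, and partner B is `[CH2:3]=[CH:1]Cc1ccccc1`, which bears C1 and C3.

Read the drawing with me. Partner A is a chain of three atoms, C8, O2 and O7. Partner B carries the double bond C1-C3, with a benzyl group on C1 and a terminal methylene end at C3. C8-C1 and O7-C3 are the new bonds, so a ring closes. C8-O2 drops to a single bond, and C1-C3 drops to a single bond. The product holds a five-membered ring with two adjacent oxygens.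

What would someone expect from this drawing alone? The forecaster reasoned that a carbonyl oxide would be a very reactive dipole with a small frontier gap to a simple alkene. It reasoned that trading weak interactions for two new bonds should make the step strongly exothermic. It concluded that the barrier above the complex of the two partners should be low. For the geometry, the forecaster expected O7-C3 to run ahead of C8-C1. It reasoned that the nucleophilic oxygen O7 should reach the terminal carbon C3 most easily, while C8 would have to reach the substituted C1. The forecaster guessed that O7-C3 would be the shorter of the two at the transition state, with C8-C1 noticeably longer. The forecaster argued that a low barrier on a strongly downhill path should place the transition state early, with both forming bonds still long.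

Now we turn to the calculation, taking the energy first. Unless something else is named, an energy here is an electronic energy at B3LYP-D3(BJ)/def2-TZVP on geometries from B3LYP-D3(BJ)/def2-SVP in the gas phase, and a barrier is counted from the complex of the two partners. Across the whole path the calculation gives a reaction energy of -54.5 kcal/mol in electronic energy between the minima at the two ends of the path at B3LYP-D3(BJ)/def2-TZVP//B3LYP-D3(BJ)/def2-SVP in the gas phase. Then comes the climb to the saddle point. Keeping the structures of the saddle point and of the minima on both sides as B3LYP-D3(BJ)/def2-SVP gave them, the barrier in electronic energy above the complex of the two partners in the gas phase is 2.4 kcal/mol at B3LYP-D3(BJ)/def2-SVP, 2.8 kcal/mol at B3LYP/6-31G(d), 1.4 kcal/mol at PBE0-D3(BJ)/def2-SVP, 2.3 kcal/mol at PBE0-D3(BJ)/def2-TZVP and 3.5 kcal/mol at B3LYP-D3(BJ)/def2-TZVP. The blind forecast of 8.5 kcal/mol for the barrier in electronic energy above the complex of the two partners at B3LYP-D3(BJ)/def2-TZVP//B3LYP-D3(BJ)/def2-SVP in the gas phase lies 5.0 kcal/mol over the calculated value.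

Next is the geometry of that saddle point. The optimised structure has a single imaginary frequency of 236i cm-1, and the path has a single stage. Take the carbon-carbon contact: the computed distance is C8-C1 at 2.41 Å at the transition state, and the forecast of 2.35 Å for C8-C1 is 0.06 Å shorter than the calculated value and counts as a hit. On the oxygen side the distance is O7-C3 at 2.37 Å. The forecast of 2.05 Å for O7-C3 is 0.32 Å shorter than the calculated value. Look at the motion itself: of the stretching of the two forming bonds in the imaginary mode, C8-C1 makes up 65%, and of the stretching of the two forming bonds in the imaginary mode, O7-C3 makes up 35%. The finished ring has C8-C1 at 1.54 Å at the product end of the path and O7-C3 at 1.42 Å.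

To say how far each bond has come, we need one convention: the bond orders are of Wiberg's kind, in the IAO basis and the charges are IAO charges, at B3LYP-D3(BJ)/def2-SVP. On the orbital side, the gap from the HOMO of partner B to the LUMO of partner A at B3LYP-D3(BJ)/def2-SVP, 4.1 eV, is smaller than the gap from the HOMO of partner A to the LUMO of partner B at B3LYP-D3(BJ)/def2-SVP, 6.4 eV. Across the forming contacts, partner B has given up 0.07 e of charge at the transition state, and partner A has taken up 0.07 e of charge at the transition state. The forming bonds carry a bond order of 0.23 for C8-C1 at the transition state and a bond order of 0.21 for O7-C3. The bonds of the two partners stand at a bond order of 1.41 for C8-O2 and a bond order of 1.71 for C1-C3. Measured against the whole path, C8-C1 stands at 21% of its change in bond order, and O7-C3 stands at 19% of its change in bond order. The two forming bonds have made 20% of their change in bond order on average, and at the transition state, C8-C1 and O7-C3 are about equally far along.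

Where on the path does that place the saddle? The blind forecast that the transition state would be early holds: the saddle point is early. On the same geometries the more reliable ωB97M-V/def2-TZVP puts this step's reaction energy about 10 kcal/mol lower than B3LYP-D3(BJ)/def2-TZVP does, which would make it about -64 kcal/mol.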